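`C[C:10](C)=[CH2:3].FC(F)(F)[C:8](=[O:1])[O:7][OH:4]>>C[C:10]1(C)[CH2:3][O:4]1.FC(F)(F)[C:8]([OH:1])=[O:7]`

`C[C:10](C#N)=[CH2:3].FC(F)(F)[C:8](=[O:1])[O:7][OH:4]>>C[C@@:10]1(C#N)[CH2:3][O:4]1.FC(F)(F)[C:8]([OH:1])=[O:7]`

The pair shown is made of two reactions of a single class: each time, from left to right as drawn, an epoxidation of an alkene by a peracid (the Prilezhaev reaction).

The single change: one of the two methyl groups on C10 in the methyl member is a cyano group in the cyano member. On the left-hand side of each reaction stand the alkene, with its C3-C10 double bond and a methylene end at C3, and the peracid, in which O7 is bonded to C8, O4 to O7 and H4 to O4, while C8 carries a double bond to O1 and the trifluoromethyl group. On the right-hand side stand the epoxide, a three-membered ring of C3, C10 and O4, and trifluoroacetic acid. New on the right-hand side are C3-O4, C10-O4 and H4-O1. Gone are O4-H4 and O4-O7. C3-C10 drops to a single bond, C8-O1 drops to a single bond, and O7-C8 rises to a double bond. The changed group sits directly on C10, an atom whose bonds change, on both sides: on an alkene carbon on the left-hand side and on a ring carbon of the epoxide on the right-hand side.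

Gas phase and electronic energy are common to the four reaction energies; reactants and products keep the structures optimised at B3LYP-D3(BJ)/def2-SVP, at whichever level their energy is computed; for both members the reaction energy is taken between the separate, relaxed molecules of the two sides, right-hand side less left-hand side; reaction energies are ranked with their signs, the more negative being the lower, and not ranked at 1.0 kcal/mol or less apart.

For the reaction energy at B3LYP-D3(BJ)/def2-SVP the calculation returns -52.6 kcal/mol for the methyl member and -47.2 kcal/mol for the cyano member: a difference of 5.4 kcal/mol, and the methyl member lies lower.

The reaction energies at B3LYP-D3(BJ)/def2-TZVP are -49.8 kcal/mol (the methyl member) and -44.5 kcal/mol (the cyano member): the methyl member is lower in reaction energy by 5.3 kcal/mol.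

The difference, the cyano member's reaction energy less the methyl member's, is what a formal exchange would cost or give: the cyano member's reaction forwards together with the methyl member's backwards.

The step from B3LYP-D3(BJ)/def2-SVP to B3LYP-D3(BJ)/def2-TZVP changes the reaction energy of the methyl member by +2.8 kcal/mol and that of the cyano member by +2.7 kcal/mol; with its sign, the difference is +5.4 kcal/mol before and +5.3 kcal/mol after the change, 0.1 kcal/mol apart.

For this class the count runs over 756 pairs, which draw on 492 reactions: this change of level shifts a reaction energy by 2.8 kcal/mol and the difference within a pair by 0.2 kcal/mol, median sizes; in eight pairs out of ten the difference changes by at most 0.5 kcal/mol; of 418 pairs with a lower member at B3LYP-D3(BJ)/def2-SVP, that member is still the lower at B3LYP-D3(BJ)/def2-TZVP in 401, the other one in none, and the call is too close in 17; this pair is one of the pairs counted for the class.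

For one more pair from the class, the difference at B3LYP-D3(BJ)/def2-SVP serves as the estimate at B3LYP-D3(BJ)/def2-TZVP, to within 0.5 kcal/mol eight times out of ten; in 401 of the 418 ranked pairs the lower member stays the same; a difference changes by 0.2 kcal/mol in the median, a reaction energy on its own shifts by 2.8 kcal/mol: at least twice as much; the accuracy of either level is not what these counts test.

Carried over unchanged, this pair's difference would be off by 0.1 kcal/mol, within the 0.5 kcal/mol allowed; the methyl member stays the lower member, at B3LYP-D3(BJ)/def2-SVP and at B3LYP-D3(BJ)/def2-TZVP.

How often such an estimate holds was counted on some computed cases of the class; for further cases it may hold less often.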